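`C[C:7](C)(c1ccccc1F)[C:4](=[O:8])[N-:5][Br:2]`

Bonds to make and break: C7-N5 has to form, while C7-C4 and N5-Br2 have to break, in `C[C:7](C)(c1ccccc1F)[C:4](=[O:8])[N-:5][Br:2]>>C[C:7](C)(c1ccccc1F)[N:5]=[C:4]=[O:8].[Br-:2]`. As drawn, from left to right, this step is a Hofmann rearrangement of an N-haloamide anion to an isocyanate and a halide ion.

Reading the left side atom by atom: C4 is the carbonyl carbon, double-bonded to O8 and joined to C7 on one side and to N5 on the other. N5 carries the formal negative charge and is bonded to Br2. C7 has four carbon neighbours: two methyl groups, a carbon of the benzene ring, and C4. The fluorine stands on the ring carbon next to the one bonded to C7.

Reading the right side: C7 keeps its two methyl groups and its ring, and it is now bonded to N5 in place of C4. Br2 stands alone as the bromide ion and carries the negative charge. C4 is bonded to N5 and O8 alone. C4-N5 rises to a double bond, and C4-O8 is drawn double on both sides of the arrow, so N5, C4 and O8 make up the isocyanate group. So C7, with its methyl groups and its ring, has to move from C4 to N5.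

What I want from the path: where the transition state lies, how high it is, and in what order the bonds go.

Conventions for everything below: the setting, unless another is named: electronic energy, B3LYP-D3(BJ)/ma-def2-SVP (with p functions on hydrogen), a conductor-like polarizable continuum model of water, with a barrier measured from the minimum at the reactant end of the path; the geometries were optimised in that medium too. By bond order is meant the Wiberg bond order in the IAO basis, by charge the IAO charge.

Where does the transition state lie? The three forming and breaking bonds have made 43% of their change in bond order at the transition state, on average: by that measure (under 40% early, over 60% late) it is central; where it lies on the way, in per cent of the stretch, is another measure.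

Now look at C7 and at N5-Br2. At 33% of the stretch of the path in which the bonds change, the electronic energy at B3LYP-D3(BJ)/ma-def2-SVP (with p functions on hydrogen) in a conductor-like polarizable continuum model of water is 15.0 kcal/mol above the minimum at the reactant end of the path, with C7-N5 at 2.26 Å (bond order 0.20), C7-C4 at 1.90 Å (0.46), N5-Br2 at 2.49 Å (0.36). 33% of the stretch of the path in which the bonds change lies before the transition state.

Which has come further at the transition state, the new bond C7-N5 or the two that break? C7-C4 is further along than C7-N5 at the transition state, and at the transition state, N5-Br2 is further along than C7-N5.

How high is the climb? The computed climb comes out as a barrier of 15.0 kcal/mol in electronic energy above the minimum at the reactant end of the path at B3LYP-D3(BJ)/ma-def2-SVP (with p functions on hydrogen) in a conductor-like polarizable continuum model of water. Beside it stands a barrier of 21.3 kcal/mol in electronic energy above the minimum at the reactant end of the path at ωB97M-V/def2-TZVP//B3LYP-D3(BJ)/ma-def2-SVP (with p functions on hydrogen) in a conductor-like polarizable continuum model of water.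

The path has a single stage.

Do the three forming and breaking bonds change together or one after the other? Along the path C7-N5 lags behind C7-C4, and along the path N5-Br2 changes before C7-N5.

Next, look at C7-N5 again. At 100% of the stretch of the path in which the bonds change, the electronic energy at B3LYP-D3(BJ)/ma-def2-SVP (with p functions on hydrogen) in a conductor-like polarizable continuum model of water is 26.9 kcal/mol below the minimum at the reactant end of the path, with C7-N5 at 1.53 Å (bond order 0.84), C7-C4 at 2.23 Å (0.04), N5-Br2 at 3.20 Å (0.01). The path goes on beyond the point at 100% of that stretch: the energy there is still 17.7 kcal/mol above the minimum at the product end of the path. The calculation gives a reaction energy of -44.6 kcal/mol in electronic energy between the minima at the two ends of the path at B3LYP-D3(BJ)/ma-def2-SVP (with p functions on hydrogen) in a conductor-like polarizable continuum model of water.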